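The ring of atoms in which the bonds change is where to look in this reaction, drawn with labels on the reacting atoms: `C=[C:3](C)[C:6](N)(N)/[CH:1]=[CH:4]\[CH3:5]>>N[C:6](N)=[CH:1][CH:4]=[CH2:5].C=[CH:3]C`. In this step a carbon-hydrogen bond forms, a carbon-carbon bond breaks, a carbon-hydrogen bond breaks, two carbon-carbon single bonds become double bonds and a carbon-carbon double bond becomes a single bond; the steps of its class, steps that start from one molecule, taken from two public data sets and computed anew, all share this pattern of bonds between the same elements. Of a structure only the changing bonds, and which of them have an atom in common, decide on membership; 9 non-hydrogen atoms is the largest member's size. At the saddle point that ring has six atoms, taken in turn C3, H5, C5, C4, C1 and C6. The starting material is a single open-chain molecule. C6 carries two amino groups and two carbon branches, one through C3 and one through C1. C3 is an alkene carbon with a methyl group and a methylene end on it. C1 and C4 are the two carbons of a cis double bond, and C4 bears C5, a methyl carbon that holds H5. Now the bonds. C6-C3 breaks, and that splits the molecule in two. C5-H5 breaks and C3-H5 forms. C1-C4 drops to a single bond, while C6-C1 rises to a double bond and C5-C4 rises to a double bond. Two molecules come out: propene, with the former H5 on C3, and a diene with both amino groups on C6 at one end and the methylene carbon C5 at the other. The two barriers are taken from the minimum at the reactant end of the path; one level serves throughout, B3LYP-D3(BJ)/def2-SVP in the gas phase, for geometries and harmonic frequencies too; in this class one molecule passes through the saddle point. The zero-point energy is the vibrational energy left at absolute zero; the saddle point's share less the starting point's is added to the electronic barrier. This step's barrier is 50.2 kcal/mol in electronic energy and 45.7 kcal/mol with zero-point energy: a correction of -4.5 kcal/mol. 30 steps of the class are counted: their median correction is -4.6 kcal/mol, and four of five run from -5.7 kcal/mol to -3.9 kcal/mol; this step's correction lies inside that range. With 4.6 kcal/mol taken off, the electronic barrier met the barrier with zero-point energy within 1.1 kcal/mol in at least four of five counted steps; the same serves for a further step of the class. For this step the median correction gives 45.6 kcal/mol, the computed barrier 45.7 kcal/mol: a gap of 0.1 kcal/mol, inside the margin.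

How often such an estimate holds was counted on some computed cases of the class; for further cases it may hold less often.

On the same geometries the more reliable ωB97M-V/def2-TZVP gives this step an electronic barrier of 60.6 kcal/mol.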